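`CC(=O)c1ccc([C@:6]2(C)[CH2:4][C:1](=O)[O:8]2)cc1`

Student: How does this ring come apart, and how high is the climb on the way?

Tutor: Begin with the bonds. Two bonds have to break, C4-C6 and O8-C1. Two others stay and change their order: C4-C1 rises to a double bond, and C6-O8 rises to a double bond. No new connection between atoms is needed.

Now put atoms to these labels. The reactant is `CC(=O)c1ccc([C@:6]2(C)[CH2:4][C:1](=O)[O:8]2)cc1`. It contains a four-membered ring. Going round that ring you meet C1, C4, C6 and O8, and O8 is joined back to C1. C1 carries a second oxygen, doubly bonded, outside the ring. C6 carries a methyl group and a benzene ring, and that benzene ring bears an acetyl group. Break C4-C6 and O8-C1 and the ring gives two molecules. C6 keeps O8 and ends up in `CC(=O)c1ccc(C(C)=O)cc1`. C4 and C1 leave, with the second oxygen still on C1, as `C=C=O`.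

So what is open? Where along the path does the transition state lie? Do C4-C6 and O8-C1 change together, or one after the other? And how high is the barrier?

To read the answers you need two conventions. Energies are given in electronic energy at B3LYP-D3(BJ)/def2-SVP in the gas phase, unless something else is named, and a barrier is counted from the minimum at the reactant end of the path. Alongside that, by bond order is meant the Wiberg bond order in the IAO basis, by charge the IAO charge.

Now walk along the path from the reactant end. Keep your eye on the two ring bonds C4-C6 and O8-C1, and take them at a point near the start of the stretch in which they change. In the calculation, 2% into the stretch of the path in which the bonds change, the electronic energy at B3LYP-D3(BJ)/def2-SVP in the gas phase stands at 15.3 kcal/mol above the minimum at the reactant end of the path; C4-C6 is 1.65 Å long (bond order 0.92), O8-C1 is 1.39 Å long (0.98).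

Next look at those two ring bonds at the top of the path. 58% into that stretch the energy stands at 47.4 kcal/mol; C4-C6 is 2.43 Å long (bond order 0.28), O8-C1 is 1.60 Å long (0.62).

Where does this top sit on the path? Here the transition state comes at 58% of the stretch of the path in which the bonds change, and judged by how far the bond changes have come, the transition state is central.

How high is it, then? The reactant has to cross a barrier in electronic energy above the minimum at the reactant end of the path at B3LYP-D3(BJ)/def2-SVP in the gas phase that comes to 47.4 kcal/mol, and right beside it stands a barrier in electronic energy above the minimum at the reactant end of the path at ωB97M-V/def2-TZVP//B3LYP-D3(BJ)/def2-SVP in the gas phase that comes to 54.5 kcal/mol.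

Now set the two ring bonds side by side for the question of their order. At the transition state, C4-C6 is further along than O8-C1. Over the whole stretch, C4-C6 reaches half of its change at 44% of the stretch of the path in which the bonds change, and O8-C1 reaches half of its change at 64% of that stretch.

How many stages does the walk have? The path has a single stage.

Then finish with C4-C6 and O8-C1 at the end of the stretch. 100% into the stretch of the path in which the bonds change, the electronic energy at B3LYP-D3(BJ)/def2-SVP in the gas phase stands at 32.5 kcal/mol above the minimum at the reactant end of the path; C4-C6 is 2.77 Å long (bond order 0.02), O8-C1 is 2.19 Å long (0.09).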